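`N#C[C:7]#[N+:5][O-:6].N#C/[CH:2]=[CH:4]/Cl`

A cyano group sits on C7 of `N#C[C:7]#[N+:5][O-:6]`, the carbon end of the nitrile oxide unit, and C7 is joined to N5 by a triple bond. N5 carries the formal positive charge, and O6, bonded to N5, carries the formal negative charge. In `N#C/[CH:2]=[CH:4]/Cl` each of the two alkene carbons bears one hydrogen and one other group: C2 bears a cyano group, C4 a chlorine atom, and these two groups stand on opposite sides of the C2-C4 double bond as drawn. The whole step is `N#C[C:7]#[N+:5][O-:6].N#C/[CH:2]=[CH:4]/Cl>>N#C[C:7]1=[N:5][O:6][C@H:4](Cl)[C@H:2]1C#N`. The step drawn here, read from left to right, is a 1,3-dipolar cycloaddition of a nitrile oxide to an alkene.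

Two bonds form in this step. C7-C2 joins the carbon of the nitrile oxide to the alkene carbon that bears the cyano group, and O6-C4 joins the oxygen to the alkene carbon that bears the chlorine atom. No bond breaks as drawn. The C2-C4 double bond drops to a single bond. C7-N5, a triple bond in the nitrile oxide, stands as a double bond in the product, `N#C[C:7]1=[N:5][O:6][C@H:4](Cl)[C@H:2]1C#N`, and that product carries no formal charges.

The product holds a five-membered ring, which runs from C7 through N5, O6, C4 and C2 and back to C7. Each group stays on the atom that bore it. The cyano group on C7 now stands on a ring carbon double-bonded to N5, and the cyano group on C2 stands on the ring carbon next to it, so two cyano groups sit on adjacent ring atoms. C4 now carries the chlorine atom, a hydrogen, the ring oxygen O6 and the ring carbon C2, so chlorine and oxygen share one carbon. C2 and C4 each keep their hydrogen and are drawn with a defined configuration. The bonds to the two cyano groups and to the chlorine atom stay as drawn throughout. At the saddle point the reacting atoms C7, N5, O6, C4 and C2 form a ring of five atoms.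

Energies are electronic, at B3LYP-D3(BJ)/def2-SVP in the gas phase, counted from the complex of the two partners; how far a bond has come means the share made of its change in Wiberg bond order between the path's two ends. The barrier comes to 19.8 kcal/mol, the reaction energy to -27.4 kcal/mol. The saddle point in numbers: C7-C2 2.17 Å (bond order 0.31) and O6-C4 2.27 Å (bond order 0.24). 29%: so far, on the mean, the two forming bonds have come at the saddle point; over 1,461 steps of the class, computed alike, the median is 26%, and the middle eight tenths run from 21% to 31%: this step lies inside that span. Up to a reaction energy of -34.6 kcal/mol, their median, these steps make up the more downhill half, with saddle points at a median of 24%; the other half at 29%: in this class the bonds have come less far at the saddle points of the more downhill steps; this step is of the less downhill half. Beside two other classes computed alike, from the most downhill on, each with its median reaction energy and the median of how far the bonds have come at its saddle points: this step's own class, 1,461 steps: -34.6 kcal/mol, 26%; 66 steps of the kind a transfer of two hydrogens from formic acid to a carbonyl group, drawn as one step: -17.7 kcal/mol, 42%; 509 steps of the kind a Cope rearrangement: -2.0 kcal/mol, 49%. Within 5 points of the median of this step's class: there lie eight of ten or more of its steps, and so much a next step of the class has to allow for; less far the more downhill that next step is. For steps much like this one the more reliable ωB97M-V/def2-TZVP puts the reaction energy about 11 kcal/mol lower than B3LYP-D3(BJ)/def2-SVP does, which would make it about -38 kcal/mol for this step. At ωB97M-V/def2-TZVP the median reaction energy for this step's class would be about -45 kcal/mol in place of -34.6 kcal/mol.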